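At the reactant end of the path, before any bond has started to change, what stands there? One neutral molecule, `C[Si](C)(C)N(C=O)CC#N`, and nothing enters or leaves on the way to `C[Si](C)(C)O/C=N/CC#N`. With its reacting atoms labelled, the step is drawn as `C[Si:8](C)(C)[N:7](CC#N)[CH:9]=[O:3]>>C[Si:8](C)(C)[O:3]/[CH:9]=[N:7]/CC#N`.

The step drawn here, read from left to right, is a 1,3-shift of a silyl group from nitrogen to oxygen.

What does each reacting atom carry at this end? N7 has three single bonds: one to Si8, one to C9 and one to the methylene carbon of a cyanomethyl group. Si8 carries three methyl groups, and N7 is its fourth neighbour, which makes this a trimethylsilyl group on nitrogen. C9 carries one hydrogen and a double bond to O3, so the reactant is a formamide with two substituents on its nitrogen. O3 is bonded to C9 alone.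

Which bonds are drawn as forming and breaking? Si8-N7 breaks and Si8-O3 forms. The trimethylsilyl group leaves N7 and arrives at O3, and these two atoms are linked through C9 in the chain N7, C9, O3. Silicon therefore changes its partner across that chain, while C9 stays bonded to both atoms.

What happens inside the chain? The drawing moves the double bond. N7-C9 rises to a double bond, and C9-O3 drops to a single bond.

What does the molecule look like at the product end? O3 now has two single bonds, one to Si8 and one to C9. C9 still carries its hydrogen and is doubly bonded to N7. N7 holds C9 and the methylene carbon of the cyanomethyl group, and silicon is gone from it. Si8 still carries its three methyl groups.

What stays as it was? The cyano group stands one carbon away from N7, with the methylene carbon between them, and it is drawn alike on both sides. The methyl groups on silicon and the hydrogen on C9 are drawn alike on both sides too. No atom bears a formal charge at either end.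

Counted from the minimum at the reactant end of the path, the energies are electronic, at B3LYP-D3(BJ)/def2-SVP in the gas phase; how far a bond has come is measured by the share made of its change in Wiberg bond order from end to end of the path. The barrier comes to 23.0 kcal/mol, the reaction energy to +4.1 kcal/mol. At the saddle point Si8-O3 measures 2.02 Å (bond order 0.39) and Si8-N7 measures 2.11 Å (bond order 0.41). At the saddle point the two forming and breaking bonds have come 51% of their way on the mean; its class, 162 steps computed alike, has a median of 52%, with eight of ten from 48% to 54%: this step lies inside that span. Cut in two at their median reaction energy, +4.6 kcal/mol, these steps part so: the less uphill half has its saddle points at a median of 50%, the other half at 53%: 3 points apart, the less uphill half the less far along, but step by step the tie is weak (a correlation of +0.47 between reaction energy and progress; under +0.50): in this class the two halves do not part clearly; this step is of the less uphill half. Three classes computed alike, in the order of their median reaction energies, each with that median and with the median of how far the bonds have come at its saddle points: 417 steps of the kind a 1,3-dipolar cycloaddition of an azimine to an alkyne: -50.3 kcal/mol, 30%; 79 steps of the kind a gas-phase addition of the O-H bond of a single water or alcohol molecule across a carbonyl oxide: -31.0 kcal/mol, 27%; this step's own class, 162 steps: +4.6 kcal/mol, 52%. A next step of this step's class has 4 points to allow for around the class's median: eight of ten or more of its steps keep within that.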